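Bonds to make and break in `CC(=O)N(C)[C:2](=[CH2:3])[CH2:7][N:1]=[N+:5]=[N-:9]>>CC(=O)N(C)[C:2]([CH2:3][N:9]=[N+:5]=[N-:1])=[CH2:7]`: N9-C3 has to form and N1-C7 has to break. Reading the left side atom by atom, for later me: C2 carries a nitrogen that bears a methyl and an acetyl group, C2 is double-bonded to C3, and C2 is single-bonded to C7. C7 holds the azide through N1, N5 is the middle nitrogen, and N9 is the terminal one. On the right side, C2-C3 drops to a single bond and C7-C2 rises to a double bond. The azide now hangs on C3 through N9, and N1 is the terminal nitrogen. N5 is the middle nitrogen in both drawings. C3 and C7 each carry two hydrogens on both sides, and the nitrogen with its methyl and acetyl groups stays on C2 throughout. So C3 and C7 trade roles, and N1 and N9 trade roles. As drawn, from left to right, this step is a [3,3]-sigmatropic shift of an allylic azide (Winstein rearrangement). The molecules on the two sides of this step are the same, though atoms have changed places: the step is degenerate.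

The saddle point and the minima on both sides were optimised at B3LYP-D3(BJ)/def2-SVP. Every other level below is a single point on those structures. Open questions for these notes: how high is the barrier at the geometry's own level? What does each single point give for that barrier and for the reaction energy? Which way does each one shift the barrier from the geometry's own value, and by how much?

What follows is electronic energy at B3LYP-D3(BJ)/def2-SVP in the gas phase, with each barrier counted from the reactant at its lowest located minimum, wherever nothing else is named. The climb to the saddle point comes out as a 27.3 kcal/mol barrier above the reactant at its lowest located minimum, in electronic energy at B3LYP-D3(BJ)/def2-SVP in the gas phase. Across the whole step the calculation has a 0.0 kcal/mol reaction energy between the reactant and the product, each at its lowest located minimum, in electronic energy at B3LYP-D3(BJ)/def2-SVP in the gas phase.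

Now the single points, one at a time. The opening one brings a 24.4 kcal/mol barrier above the reactant at its lowest located minimum, in electronic energy at B3LYP/6-31G(d)//B3LYP-D3(BJ)/def2-SVP in the gas phase. For the two ends of the step it brings a 0.0 kcal/mol reaction energy between the reactant and the product, each at its lowest located minimum, in electronic energy at B3LYP/6-31G(d)//B3LYP-D3(BJ)/def2-SVP in the gas phase. Going from B3LYP-D3(BJ)/def2-SVP to B3LYP/6-31G(d)//B3LYP-D3(BJ)/def2-SVP, in electronic energy in the gas phase, lowers the barrier, counted from the reactant at its lowest located minimum, by 2.9 kcal/mol.

Three further single points remain, one functional on three basis sets, taken one basis set after another. The calculation has a 28.3 kcal/mol barrier above the reactant at its lowest located minimum, in electronic energy at M06-2X/6-31G(d)//B3LYP-D3(BJ)/def2-SVP in the gas phase for the opening one of these, and beside it a 0.0 kcal/mol reaction energy between the reactant and the product, each at its lowest located minimum, in electronic energy at M06-2X/6-31G(d)//B3LYP-D3(BJ)/def2-SVP in the gas phase. Going from B3LYP-D3(BJ)/def2-SVP to M06-2X/6-31G(d)//B3LYP-D3(BJ)/def2-SVP, in electronic energy in the gas phase, moves the barrier, counted from the reactant at its lowest located minimum, by 1.0 kcal/mol: the two values count as about the same.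

The second of the three brings a 29.0 kcal/mol barrier above the reactant at its lowest located minimum, in electronic energy at M06-2X/6-311+G(d,p)//B3LYP-D3(BJ)/def2-SVP in the gas phase, paired with a 0.0 kcal/mol reaction energy between the reactant and the product, each at its lowest located minimum, in electronic energy at M06-2X/6-311+G(d,p)//B3LYP-D3(BJ)/def2-SVP in the gas phase. Going from B3LYP-D3(BJ)/def2-SVP to M06-2X/6-311+G(d,p)//B3LYP-D3(BJ)/def2-SVP, in electronic energy in the gas phase, raises the barrier, counted from the reactant at its lowest located minimum, by 1.7 kcal/mol.

Last comes a 28.9 kcal/mol barrier above the reactant at its lowest located minimum, in electronic energy at M06-2X/def2-TZVP//B3LYP-D3(BJ)/def2-SVP in the gas phase, with a 0.0 kcal/mol reaction energy between the reactant and the product, each at its lowest located minimum, in electronic energy at M06-2X/def2-TZVP//B3LYP-D3(BJ)/def2-SVP in the gas phase beside it. Going from B3LYP-D3(BJ)/def2-SVP to M06-2X/def2-TZVP//B3LYP-D3(BJ)/def2-SVP, in electronic energy in the gas phase, raises the barrier, counted from the reactant at its lowest located minimum, by 1.6 kcal/mol.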